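`C[CH:8]=[N+:7]=[N-:1].CN(C)[C:4]#[N:5]`

Look at the two molecules as drawn. In the diazo compound, C8 carries a methyl group and one hydrogen, N7 stands next to it with a formal positive charge, and N1 closes the chain with a formal negative charge. In the nitrile, C4 carries the dimethylamino group and is triply bonded to N5. Here is the step: `C[CH:8]=[N+:7]=[N-:1].CN(C)[C:4]#[N:5]>>CN(C)[C:4]1=[N:5][N:1]=[N:7][C@H:8]1C`. As drawn, from left to right, this step is a 1,3-dipolar cycloaddition of a diazo compound to a nitrile.

Which bonds must form? C8-C4 and N1-N5. In the product, C4, N5, N1, N7 and C8 make up a ring of five atoms. Now for the questions. How high is the barrier on the way there? What kind of energy does that number measure? And from which zero do you count it?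

What follows is electronic energy at ωB97M-V/def2-TZVP on geometries from B3LYP-D3(BJ)/def2-SVP in the gas phase wherever nothing else is named, with each barrier counted from the separated molecules. For this step the calculation finds a 21.4 kcal/mol barrier in electronic energy above the separated molecules at ωB97M-V/def2-TZVP//B3LYP-D3(BJ)/def2-SVP in the gas phase.

Now add the terms one at a time. What comes first? Zero-point energy is the energy of vibration that a molecule keeps even at absolute zero. Include it and you have a 22.9 kcal/mol barrier in electronic energy with zero-point energy above the separated molecules at ωB97M-V/def2-TZVP//B3LYP-D3(BJ)/def2-SVP in the gas phase. Next comes enthalpy, with a 22.0 kcal/mol barrier in enthalpy above the separated molecules at ωB97M-V/def2-TZVP//B3LYP-D3(BJ)/def2-SVP in the gas phase. And free energy? Here you read a 35.6 kcal/mol barrier in free energy (harmonic, 1 atm) above the separated molecules at ωB97M-V/def2-TZVP//B3LYP-D3(BJ)/def2-SVP in the gas phase. What about the low modes? Change how they are handled and you arrive at a 35.9 kcal/mol barrier in free energy (low modes after Grimme, 1 atm) above the separated molecules at ωB97M-V/def2-TZVP//B3LYP-D3(BJ)/def2-SVP in the gas phase. The standard state is the next thing to vary. Move it and the calculation has a 33.7 kcal/mol barrier in free energy (harmonic, 1 M) above the separated molecules at ωB97M-V/def2-TZVP//B3LYP-D3(BJ)/def2-SVP in the gas phase. Make both changes and you reach a 34.0 kcal/mol barrier in free energy (low modes after Grimme, 1 M) above the separated molecules at ωB97M-V/def2-TZVP//B3LYP-D3(BJ)/def2-SVP in the gas phase.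

From where have you been counting all this? Up to now, from the separated molecules. But the two partners also form a complex, and that minimum is a starting point of its own. Take it as your zero and you find a 27.1 kcal/mol barrier in electronic energy above the complex of the two partners at ωB97M-V/def2-TZVP//B3LYP-D3(BJ)/def2-SVP in the gas phase. The same saddle point also carries a 30.3 kcal/mol barrier in free energy (harmonic, 1 atm) above the complex of the two partners at ωB97M-V/def2-TZVP//B3LYP-D3(BJ)/def2-SVP in the gas phase. How far apart do the two zeros lie? Counted from the complex of the two partners the barrier in electronic energy at B3LYP-D3(BJ)/def2-SVP in the gas phase is 8.0 kcal/mol higher than counted from the separated molecules. One caution: in a basis of this size each partner borrows the other's basis functions once the two are close, which lowers the complex and the transition state by a few kcal/mol against the separated molecules (basis-set superposition).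

Where does the step lead? The step has a -17.3 kcal/mol reaction energy in electronic energy between the minima at the two ends of the path at B3LYP-D3(BJ)/def2-SVP in the gas phase. It also has a -22.6 kcal/mol reaction energy in electronic energy between the minima at the two ends of the path at ωB97M-V/def2-TZVP//B3LYP-D3(BJ)/def2-SVP in the gas phase.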